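`c1ccc(cc1N(C)C)-n1c(=O)c2[c:4](cc(OC)c(OC)c2)[c:1](c1)[C:5](=[O:6])[N:7]1[CH2:2]CC[C@H](C)[CH2:3]1`

A: Start at C5-N7, the bond that joins the carbonyl carbon C5 to the ring nitrogen N7.

B: Draw the whole molecule for me.

A: `c1ccc(cc1N(C)C)-n1c(=O)c2[c:4](cc(OC)c(OC)c2)[c:1](c1)[C:5](=[O:6])[N:7]1[CH2:2]CC[C@H](C)[CH2:3]1`

B: I read a benzene ring with two methoxy groups, fused to a six-membered ring that holds a ring carbonyl and a nitrogen. That nitrogen carries a phenyl ring with a dimethylamino group. C1 sits in the same six-membered ring, bonded to C4, and C1 carries the amide carbonyl C5, with its oxygen O6.

A: On the other side of the moving bond, N7 belongs to a saturated six-membered ring. Its neighbours C2 and C3 are both methylene carbons. C3 leads straight to the ring carbon with the methyl group and its stereocentre, while C2 leads into the two remaining methylene groups.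

B: The step is a rotation around the bond from carbon to nitrogen of a tertiary amide.

A: We can follow it through three geometries, with the two ring flanks of N7 as our markers. The origin of both energies and geometries is OrbMol v2, which is a neural network potential.

B: Which flank lies beside O6, and does it stay there?

A: C2 and C3 trade places: C2 is on the side of O6 at the start, C3 at the end.

B: Where are the two flanks halfway through the turn?

A: At the saddle point C2 and C3 straddle the carbonyl plane and lean toward O6. At the transition state the torsion angle O6-C5-N7-C2 comes to 62°; it is about 0° at the start and about 165° at the end. At the saddle point the dihedral angle O6-C5-N7-C3 comes to -61°; it is about -160° at the start and about 0° at the end.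

B: Does the turning bond itself change along the way?

A: C5-N7 is 1.36 Å at the start, 1.44 Å at the transition state and 1.36 Å at the end.

B: And does N7 keep its shape?

A: The total of the bond angles around N7 moves from 358° through about 330° in the transition structure to 359°. Only one of the two paths over the top was followed.

B: Does the neighbouring bond to the fused ring system take part, or does it stay still?

A: C1-C5 turns as well on the way. The tilt about C1-C5, counted from flat, is about 60° at the start, about 0° at the saddle and about 70° at the end. At the start C5-C1 is 1.50 Å, at the saddle point 1.49 Å, at the end 1.50 Å. OrbMol v2 approximates ωB97M-V with def2-TZVPD.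

B: What does the whole turn cost?

A: The scale is gas-phase electronic energy, from the starting form. The molecule climbs a 15.7 kcal/mol barrier. The barrier is that of one starting conformer. Counted from the start, the final form is 1.4 kcal/mol higher.

B: And what stands between the final form and the start?

A: That direction carries a return barrier of 14.3 kcal/mol.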